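What can be read off the drawn reactant `C=[C:9]1O[C@:7]1(N)[C@@H:4](C)[NH2:1]`? C9 and C7 share a three-membered ring with an oxygen atom. C9 carries an exocyclic methylene group. C7 carries an amino group of its own and the side-chain carbon C4. C4 in turn holds a methyl group, a hydrogen and the primary amine N1.

Which bonds have to change to reach the product `C=[C:9](O/[C:7](N)=[CH:4]/C)[NH2:1]`? The ring bond C7-C9 breaks. The bond N1-C4 breaks as well. A new bond C9-N1 forms. The bond C7-C4 rises to a double bond. The oxygen keeps both carbon neighbours, and in the product it bridges two open-chain alkene units. The four reacting atoms C9, C7, C4 and N1 make up a ring of four at the transition state.

What would one expect from the structures alone? The forecaster reasoned that opening the small ring should favour an extensive stretch of the ring carbon-carbon bond. It reasoned that C7 could bear the loosening cheaply, since its amino group and the ring oxygen should stabilise it. The forecaster thought that the nitrogen would be less willing to leave C4, since only a methyl group should support that carbon. The forecaster therefore expected the ring bond to be the more advanced of the two breaking bonds and strongly stretched, and it expected the carbon-nitrogen bond to be only moderately elongated. The forecaster judged that so much reorganisation of bonding should cost a good deal of energy.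

How long are the three bonds at the saddle point? The calculation gives C7-C9 at 1.62 Å and N1-C4 at 1.82 Å and C9-N1 at 1.53 Å at the transition state. On the ring bond: the forecast of 2.15 Å for C7-C9 was 0.53 Å too long. On the departing amine: the forecast of 1.95 Å for N1-C4 was 0.13 Å too long, which counts as a hit.

How far has each bond come? A word on the measures is needed here: the charges are IAO charges and the bond orders are of Wiberg's kind, in the IAO basis, at B3LYP-D3(BJ)/def2-SVP on the data set's geometries. For the two breaking bonds the calculation gives this much: C7-C9 has made 39% of its change in bond order at the transition state, and N1-C4 has made 41% of its change in bond order. Their bond orders can be set side by side: the bond order of C7-C9 at the transition state, 0.60, and that of N1-C4, 0.61, are about the same. On these two bonds: the blind forecast that C7-C9 would be further along than N1-C4 at the transition state stays open: the calculation does not settle it.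

And the new bond to nitrogen? Here C9-N1 has made 74% of its change in bond order at the transition state. Set against the ring bond, C9-N1 is further along than C7-C9 at the transition state. Set against the other bond of the same nitrogen, C9-N1 is further along than N1-C4 at the transition state. The carbon-carbon link of the side chain appears as C7-C4 with a bond order of 1.09 at the transition state.

Where does that place the saddle point between the two sides? Over all three, the three forming and breaking bonds have made 51% of their change in bond order on average, and the saddle point is central.

Where does the charge sit in the four-membered ring? The calculation finds a charge of 0.31 e on C9 at the transition state and a charge of -0.35 e on N1. The two remaining carbons show a charge of 0.15 e on C7 and a charge of 0.00 e on C4.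

How high is the barrier? The convention comes before the number: unless something else is named, an energy here is an electronic energy at B3LYP-D3/TZVP in the gas phase, and a barrier is counted from the reactant as the data set optimised it on its own. The RGD1 data set gives the energies, at B3LYP-D3/TZVP; ours, on the set's geometries, are the bond orders and charges, at B3LYP-D3(BJ)/def2-SVP; the set assigned the saddle point to this reaction with a trained classifier, and it reports no path followed from it at a DFT level. The data set lists this step in the opposite direction: the side told here as the reactant is the one that it lists as the product, and the barrier told here is counted from the data set's own energies of the saddle point and of that side. The calculation gives a barrier in electronic energy at B3LYP-D3/TZVP in the gas phase (above the reactant as the data set optimised it on its own) that comes to 68.6 kcal/mol. On the height: the blind forecast of 45.0 kcal/mol for the barrier in electronic energy at B3LYP-D3/TZVP in the gas phase (above the reactant as the data set optimised it on its own) was 23.6 kcal/mol too low.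

How do the two sides compare in energy? The calculation gives a reaction energy of -14.0 kcal/mol in electronic energy at B3LYP-D3/TZVP in the gas phase (between the molecules of the two sides, each as the data set optimised it on its own).

What does the way back cost? The calculation gives a reverse barrier of 82.7 kcal/mol in electronic energy at B3LYP-D3/TZVP in the gas phase (above the product as the data set optimised it on its own).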